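`CC[CH:9]=[N+:4]=[N-:8].CCC[C:1]#[C:5]C`

I begin with the ring of five atoms: C9, N4, N8, C1 and C5. I write the ethyl member out as drawn: `CC[CH:9]=[N+:4]=[N-:8].CCC[C:1]#[C:5]C>>CCC[C:1]1=[C:5](C)[C@@H:9](CC)[N:4]=[N:8]1`. The methoxycarbonyl member runs the same way: `COC(=O)[CH:9]=[N+:4]=[N-:8].CCC[C:1]#[C:5]C>>CCC[C:1]1=[C:5](C)[C@H:9](C(=O)OC)[N:4]=[N:8]1`. C9, N4 and N8 make up the three-atom chain of one molecule, and C1 and C5 are the triple bond of the other, `C[C:5]#[C:1]CCC`. N4 carries the formal plus charge of the chain and N8 the formal minus charge. C5 bears a methyl group and C1 a propyl group. Two bonds form, C9-C5 and N8-C1. C9-N4 drops to a single bond, and C1-C5 drops from a triple to a double bond. The chain is tied down at both of its ends in the same step.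

One thing differs between the two reactions. The group on C9 is ethyl in one member and methoxycarbonyl in the other. C9 is an atom that gains a bond here, and the group sits directly on it. What does this swap do to the barrier? Which bond does it reach at the saddle point: the one at C9, or the one at N8?

I need energies now. For these, the level is ωB97M-V/def2-TZVP//B3LYP-D3(BJ)/def2-SVP in the gas phase, the energies are given in electronic energy and a barrier is counted from the separated molecules, unless something else is named. In the calculation, going from the methoxycarbonyl member to the ethyl member lowers the barrier in electronic energy above the separated molecules at ωB97M-V/def2-TZVP//B3LYP-D3(BJ)/def2-SVP in the gas phase by 3.7 kcal/mol, from 21.1 kcal/mol to 17.4 kcal/mol.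

Now I go to the saddle points, one member at a time. The group stands on C9. The bond to look at now is C9-C5, with N8-C1 beside it. How long are they? The optimised structure of the methoxycarbonyl member has C9-C5 at 2.27 Å and N8-C1 at 2.22 Å at the transition state of the methoxycarbonyl member. The ethyl member comes to C9-C5 at 2.28 Å and N8-C1 at 2.33 Å at the transition state of the ethyl member.

I want a scale for the progress of each bond. For that, bond orders are Wiberg bond orders in the IAO basis, at B3LYP-D3(BJ)/def2-SVP. Side by side, the two members are about the same in the C9-C5 distance, the share of its change in bond order that C9-C5 has made and the share of its change in bond order that N8-C1 has made, all at the transition state. Where do the two saddle points stand on the path? Computed, the transition state is early in both members.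

That leaves the distance at the other end of the chain. N8 sits two bonds from C9. N8-C1 at the transition state of the ethyl member, 2.33 Å, is longer than that bond at the transition state of the methoxycarbonyl member, 2.22 Å.

Next I look at the end of the step, the closed ring with N4 double-bonded to N8. The reaction energy in electronic energy between the separate, relaxed molecules of the two sides at ωB97M-V/def2-TZVP//B3LYP-D3(BJ)/def2-SVP in the gas phase for the methoxycarbonyl member, -48.8 kcal/mol, is higher than that for the ethyl member, -58.8 kcal/mol.

I also check the barriers at the level of the geometries. The barrier in electronic energy above the separated molecules at B3LYP-D3(BJ)/def2-SVP in the gas phase for the methoxycarbonyl member, 16.2 kcal/mol, is higher than that for the ethyl member, 14.3 kcal/mol.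

And the N8-C1 distance at the transition state, does it go along with the barrier?

In this pair the lower barrier in electronic energy above the separated molecules at ωB97M-V/def2-TZVP//B3LYP-D3(BJ)/def2-SVP in the gas phase goes with the longer N8-C1 distance at the transition state.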